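`Cl[C:7]([CH:1]=[CH2:9])=[CH2:5].COC(=O)[C:4](Cl)=[CH2:3]`

Notes to self on what "the barrier" means for this cycloaddition. The bond changes: C9-C4 forms and C5-C3 forms. Inside the diene, C9-C1 drops to a single bond, C7-C5 drops to a single bond, and C1-C7 rises to a double bond. In the alkene partner, C4-C3 drops to a single bond. The diene is `Cl[C:7]([CH:1]=[CH2:9])=[CH2:5]`, with chlorine on C7. The other partner is `COC(=O)[C:4](Cl)=[CH2:3]`, where C4 carries both a chlorine and the methyl ester group, and C3 is a plain methylene end. The product `COC(=O)[C@:4]1(Cl)[CH2:9][CH:1]=[C:7](Cl)[CH2:5][CH2:3]1` is a six-membered ring. At the saddle point the reacting atoms form a ring of six atoms, endo, with the diene s-cis.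

Questions before any number: how high is the climb to that saddle point? And how does the answer depend on which kind of energy, which level and which medium I quote?

Convention to fix beforehand: the level is ωB97M-V/def2-TZVP//B3LYP-D3(BJ)/def2-SVP in the gas phase and the energies are given in electronic energy, unless something else is named; a barrier is counted from the separated molecules. On that footing the saddle point comes out with a 16.9 kcal/mol barrier in electronic energy above the separated molecules at ωB97M-V/def2-TZVP//B3LYP-D3(BJ)/def2-SVP in the gas phase.

Now the kinds of energy, one at a time. Zero-point energy is the vibrational energy that a molecule keeps even in its lowest vibrational state. With it included, the calculation has an 18.3 kcal/mol barrier in electronic energy with zero-point energy above the separated molecules at ωB97M-V/def2-TZVP//B3LYP-D3(BJ)/def2-SVP in the gas phase. The thermal step after that leads to a 17.8 kcal/mol barrier in enthalpy above the separated molecules at ωB97M-V/def2-TZVP//B3LYP-D3(BJ)/def2-SVP in the gas phase. Next is the free energy, and here I get a 31.5 kcal/mol barrier in free energy (harmonic, 1 atm) above the separated molecules at ωB97M-V/def2-TZVP//B3LYP-D3(BJ)/def2-SVP in the gas phase. As a shift, going from electronic energy to free energy (harmonic, 1 atm) at B3LYP-D3(BJ)/def2-SVP in the gas phase raises the barrier, counted from the separated molecules, by 14.6 kcal/mol. Treating the low modes differently leaves a 32.1 kcal/mol barrier in free energy (low modes after Grimme, 1 atm) above the separated molecules at ωB97M-V/def2-TZVP//B3LYP-D3(BJ)/def2-SVP in the gas phase. Changing the standard state as well gives a 30.2 kcal/mol barrier in free energy (low modes after Grimme, 1 M) above the separated molecules at ωB97M-V/def2-TZVP//B3LYP-D3(BJ)/def2-SVP in the gas phase, and the harmonic counterpart is a 29.6 kcal/mol barrier in free energy (harmonic, 1 M) above the separated molecules at ωB97M-V/def2-TZVP//B3LYP-D3(BJ)/def2-SVP in the gas phase.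

Next, same geometries with other levels. Side by side: with the saddle point and the minima on both sides kept as optimised at B3LYP-D3(BJ)/def2-SVP, the barrier in electronic energy above the separated molecules in the gas phase comes to 9.1 kcal/mol at B3LYP-D3(BJ)/def2-SVP, 18.9 kcal/mol at B3LYP/6-31G(d), 13.2 kcal/mol at B3LYP-D3(BJ)/def2-TZVP, 7.3 kcal/mol at PBE0-D3(BJ)/def2-SVP and 16.9 kcal/mol at ωB97M-V/def2-TZVP. Written as shifts for quick reference, set against B3LYP-D3(BJ)/def2-SVP, B3LYP/6-31G(d)//B3LYP-D3(BJ)/def2-SVP raises the barrier, counted from the separated molecules, by 9.8 kcal/mol, both in electronic energy in the gas phase. For the basis change alone, set against B3LYP-D3(BJ)/def2-SVP, B3LYP-D3(BJ)/def2-TZVP//B3LYP-D3(BJ)/def2-SVP raises the barrier, counted from the separated molecules, by 4.1 kcal/mol, both in electronic energy in the gas phase. For the other functional, set against B3LYP-D3(BJ)/def2-SVP, PBE0-D3(BJ)/def2-SVP//B3LYP-D3(BJ)/def2-SVP lowers the barrier, counted from the separated molecules, by 1.7 kcal/mol, both in electronic energy in the gas phase.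

Finally the medium. What does a continuum solvent do to the number? For toluene, going from the gas phase to a conductor-like polarizable continuum model of toluene at B3LYP-D3(BJ)/def2-SVP, in electronic energy, moves the barrier, counted from the separated molecules, by 0.1 kcal/mol, which counts as about the same. With the other toluene model, going from the gas phase to the SMD (solvation model based on density) continuum model of toluene at B3LYP-D3(BJ)/def2-SVP, in electronic energy, moves the barrier, counted from the separated molecules, by 0.5 kcal/mol, which counts as about the same. For acetonitrile, going from the gas phase to a conductor-like polarizable continuum model of acetonitrile at B3LYP-D3(BJ)/def2-SVP, in electronic energy, moves the barrier, counted from the separated molecules, by 0.3 kcal/mol, which counts as about the same. And with the remaining model, going from the gas phase to the SMD (solvation model based on density) continuum model of acetonitrile at B3LYP-D3(BJ)/def2-SVP, in electronic energy, lowers the barrier, counted from the separated molecules, by 1.1 kcal/mol.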